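`O=[N+]([O-])c1ccc(-c2cc[c:5](-[c:8]3[n:1][o:4][c:9](=O)[o:2]3)cc2)cc1>>O=[C:9]=[O:4].O=[N+]([O-])c1ccc(-c2cc[c:5]([N:1]=[C:8]=[O:2])cc2)cc1`

`CCOc1cc[c:5](-[c:8]2[n:1][o:4][c:9](=O)[o:2]2)cc1>>CCOc1cc[c:5]([N:1]=[C:8]=[O:2])cc1.O=[C:9]=[O:4]`

Read from left to right, both reactions drawn here are of one class: each is a loss of carbon dioxide from a dioxazolone to an isocyanate (the Lossen type).

The single change between the two structures is the group on the benzene ring carbon para to C5. The 4-nitrophenyl member has a 4-nitrophenyl group there, joined through a carbon-carbon bond, with its nitro group para on the outer ring. The ethoxy member has an ethoxy group there, joined through its oxygen. That ring carbon stands opposite C5, with three ring bonds between the two, so the group sits on neither an atom that gains or loses a bond nor a neighbour of one.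

The rest of the drawing is shared. The heterocycle has five atoms in its ring: two oxygens, one nitrogen and two carbons. C8 is bonded to C5, N1 and O2; N1 is bonded to O4; O4 and O2 are both bonded to C9, which also carries a carbonyl oxygen. In both reactions C5-C8 breaks and C5-N1 forms, so C5 is bonded to N1 in place of C8. N1-O4 breaks and C9-O2 breaks, and the heterocycle is gone. C8-O2 rises to a double bond, and O4-C9 rises to a double bond. The products are carbon dioxide, made up of C9, O4 and the carbonyl oxygen, and an aryl isocyanate, in which C8 stands between N1 and O2 and N1 is bonded to C5.

Both members' barriers are counted from the reactant at its lowest located minimum; all barriers here are electronic energies in the gas phase; at 1.0 kcal/mol or less a gap counts as too close to call; each structure is the one optimised at B3LYP-D3(BJ)/def2-SVP, whatever the level of its energy.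

The 4-nitrophenyl member comes to a barrier of 42.3 kcal/mol at B3LYP-D3(BJ)/def2-SVP, the ethoxy member to one of 41.3 kcal/mol: the two lie 1.0 kcal/mol apart, too close to call.

At B3LYP-D3(BJ)/def2-TZVP the calculation gives 37.9 kcal/mol for the 4-nitrophenyl member and 36.8 kcal/mol for the ethoxy member; the gap is 1.1 kcal/mol, and the lower barrier is the ethoxy member's.

Between B3LYP-D3(BJ)/def2-SVP and B3LYP-D3(BJ)/def2-TZVP the two barriers move by -4.4 kcal/mol (the 4-nitrophenyl member) and -4.5 kcal/mol (the ethoxy member); taken as the ethoxy member's barrier less the 4-nitrophenyl member's, the gap is -1.0 kcal/mol at B3LYP-D3(BJ)/def2-SVP and -1.1 kcal/mol at B3LYP-D3(BJ)/def2-TZVP, a move of 0.1 kcal/mol.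

For the 269 pairs counted in this class, which 190 reactions make up, a gap moves by 0.1 kcal/mol in the median where a barrier moves by 4.1 kcal/mol (sizes alone), and by 0.3 kcal/mol or less in eight pairs of ten; where the gap is called at B3LYP-D3(BJ)/def2-SVP, in 63 pairs, the order holds at B3LYP-D3(BJ)/def2-TZVP in 49, turns in none and is too close to call in 14; this pair is one of those counted.

If a further pair of this class is in question, carry the gap over from B3LYP-D3(BJ)/def2-SVP to B3LYP-D3(BJ)/def2-TZVP unchanged and allow 0.3 kcal/mol, which covers eight cases of ten; a barrier by itself moves by 4.1 kcal/mol in the median, at least twice as far as a gap (0.1 kcal/mol); what is counted is how the change of level carries through a pair, not the error of either level.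

The gap of this pair moves by 0.1 kcal/mol, which lies within the 0.3 kcal/mol of eight in ten; and an order that cannot be called at B3LYP-D3(BJ)/def2-SVP is called at B3LYP-D3(BJ)/def2-TZVP: the lower barrier is the ethoxy member's.

How often such an estimate holds was counted on some computed cases of the class; for further cases it may hold less often.

With the geometries unchanged, a better level, ωB97M-V/def2-TZVP, gives barriers of 45.0 kcal/mol for the 4-nitrophenyl member and 44.7 kcal/mol for the ethoxy member.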